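Which number do I quote as the barrier of this step?

Let us start from the drawing and come to the numbers from there: `C[C:7]#[N+:2][CH2-:5].CC[C:6]#[C:4]C>>CC[C:6]1=[C:4](C)[CH2:5][N:2]=[C:7]1C`. On the left, C7 carries a methyl group and is joined to N2, which bears the positive charge. The other neighbour of N2 is C5, a methylene end with the negative charge. In the second molecule, C6 carries an ethyl group and C4 carries a methyl group, with a triple bond between them. Two bonds form: C7-C6 and C5-C4. So the methyl-bearing carbon of the first molecule meets the ethyl-bearing end of the triple bond, and the methylene end meets the methyl-bearing end. C6-C4 and C7-N2, both triple on the left, are drawn double on the right. The product is a five-membered ring, with nitrogen as its one heteroatom. The step drawn here, read from left to right, is a 1,3-dipolar cycloaddition of a nitrile ylide to an alkyne.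

One saddle point lies between these two ends, and its height can be quoted as several numbers, all correct. How high is the climb from the two separated molecules? From what other starting point can it be counted, and how far apart do the two starting points lie? What happens to the number when the geometries stay and the energy method changes?

Unless the sentence names something else, read every energy as electronic energy at ωB97M-V/def2-TZVP on geometries from B3LYP-D3(BJ)/def2-SVP in the gas phase and every barrier as measured from the separated molecules. For the climb to the saddle point, the calculation finds an 11.5 kcal/mol barrier at ωB97M-V/def2-TZVP//B3LYP-D3(BJ)/def2-SVP in the gas phase, in electronic energy, above the separated molecules.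

The two partners also form a complex, the minimum at the reactant end of the path, and that minimum is a starting point of its own. The same saddle point carries a 16.0 kcal/mol barrier at ωB97M-V/def2-TZVP//B3LYP-D3(BJ)/def2-SVP in the gas phase, in electronic energy, above the complex of the two partners. How far apart are the two zeros at the level of the geometries? Counted from the complex of the two partners the barrier in electronic energy at B3LYP-D3(BJ)/def2-SVP in the gas phase is 5.7 kcal/mol higher than counted from the separated molecules. Keep basis-set superposition in mind: with a double-zeta basis, partners that sit close use each other's basis functions, so the complex and the saddle point both come out a few kcal/mol too low relative to the separated molecules.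

Now hold every structure in place and change the energy method alone. The barrier in electronic energy above the separated molecules in the gas phase, always with the saddle point and the minima on both sides as optimised at B3LYP-D3(BJ)/def2-SVP, comes to 8.9 kcal/mol at B3LYP-D3(BJ)/def2-SVP, 9.3 kcal/mol at M06-2X/6-31G(d), 11.1 kcal/mol at ωB97X-D/def2-SVP and 11.5 kcal/mol at ωB97M-V/def2-TZVP. Each of these can be set against the value at the level of the geometries. From B3LYP-D3(BJ)/def2-SVP to M06-2X/6-31G(d)//B3LYP-D3(BJ)/def2-SVP the barrier, counted from the separated molecules, moves by 0.4 kcal/mol: the two values count as about the same; both barriers are in electronic energy in the gas phase. From B3LYP-D3(BJ)/def2-SVP to ωB97X-D/def2-SVP//B3LYP-D3(BJ)/def2-SVP the barrier, counted from the separated molecules, rises by 2.2 kcal/mol; both barriers are in electronic energy in the gas phase.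

Where does the step lead? It ends at the ring `CCC1=C(C)CN=C1C`. The path has a -82.7 kcal/mol reaction energy at B3LYP-D3(BJ)/def2-SVP in the gas phase, in electronic energy, between the minima at the two ends of the path. It also has a -87.8 kcal/mol reaction energy at ωB97M-V/def2-TZVP//B3LYP-D3(BJ)/def2-SVP in the gas phase, in electronic energy, between the minima at the two ends of the path.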